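What has to be made and what has to be broken in `C[N+:3](=[CH2:9])[CH-:1]/[CH:6]=[C:10](/C1CC1)[CH3:2]>>C[N:3]([CH3:9])/[CH:1]=[CH:6]\[C:10](C1CC1)=[CH2:2]`? H2-C9 has to form and H2-C2 has to break. So a hydrogen leaves the methyl carbon C2, which sits on C10, and arrives at the methylene end C9, which sits on N3. What else has to change between the two sides? Read from the drawing, C2-C10 rises to a double bond and C6-C1 rises to a double bond, while C10-C6 drops to a single bond and N3-C9 drops to a single bond. The left side carries a formal plus on N3 and a formal minus on C1; the right side carries neither. The three-membered ring on C10 is drawn intact on both sides.

The step drawn here, read from left to right, is a [1,6] shift of hydrogen from a methyl group, cis to the dipole on the far carbon of the vinyl group, to the methylene end of a vinyl azomethine ylide, giving an N-methyl-1-aminodiene.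

Any energy for this step invites a prior question: on what structures does it stand? The saddle point and the minima on both sides were optimised at B3LYP-D3(BJ)/def2-SVP, and each other level here is a single point on those geometries. How high is the barrier at the level of the geometry? How far does that number differ at the other levels? And what does each level give for the reaction energy?

The level is B3LYP-D3(BJ)/def2-SVP in the gas phase, the energies are given in electronic energy and a barrier is counted from the reactant at its lowest located minimum, unless something else is named. For the step as drawn, the calculation finds a 5.4 kcal/mol barrier at B3LYP-D3(BJ)/def2-SVP in the gas phase, in electronic energy, above the reactant at its lowest located minimum. Its counterpart for the whole step is a reaction energy of -20.7 kcal/mol at B3LYP-D3(BJ)/def2-SVP in the gas phase, in electronic energy, between the reactant and the product, each at its lowest located minimum.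

Do those values depend on the level that produced the structures? Take M06-2X/6-31G(d) next. On the same geometries, the calculation yields a 5.4 kcal/mol barrier at M06-2X/6-31G(d)//B3LYP-D3(BJ)/def2-SVP in the gas phase, in electronic energy, above the reactant at its lowest located minimum. Set against B3LYP-D3(BJ)/def2-SVP, M06-2X/6-31G(d)//B3LYP-D3(BJ)/def2-SVP moves the barrier, counted from the reactant at its lowest located minimum, by 0.0 kcal/mol: the two values count as about the same; both barriers are in electronic energy in the gas phase. For the whole step, the same geometries carry a reaction energy of -25.8 kcal/mol at M06-2X/6-31G(d)//B3LYP-D3(BJ)/def2-SVP in the gas phase, in electronic energy, between the reactant and the product, each at its lowest located minimum.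

One check remains open: what comes from another functional with another basis set? The answer lies with ωB97X-D/6-311+G(d,p). On those geometries, the calculation arrives at a 5.5 kcal/mol barrier at ωB97X-D/6-311+G(d,p)//B3LYP-D3(BJ)/def2-SVP in the gas phase, in electronic energy, above the reactant at its lowest located minimum. For the whole step, the entry is a reaction energy of -25.5 kcal/mol at ωB97X-D/6-311+G(d,p)//B3LYP-D3(BJ)/def2-SVP in the gas phase, in electronic energy, between the reactant and the product, each at its lowest located minimum. The last thing to know is the shift of the barrier: set against B3LYP-D3(BJ)/def2-SVP, ωB97X-D/6-311+G(d,p)//B3LYP-D3(BJ)/def2-SVP moves the barrier, counted from the reactant at its lowest located minimum, by 0.1 kcal/mol: the two values count as about the same; both barriers are in electronic energy in the gas phase.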